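Let us start with what the drawing of `CC(C)C/[CH:5]=[CH:8]\[O:9][CH2:7][CH:2]=[CH2:1]` tells us. An oxygen, O9, links a vinyl unit, C5 and C8, to an allyl unit, C7, C2 and C1. C5 carries an isobutyl group, and the C5-C8 double bond is drawn cis. The chain ends C5 and C1 are not yet bonded. In the product `CC(C)C[C@@H:5]([CH2:1][CH:2]=[CH2:7])[CH:8]=[O:9]` they are: C5-C1 forms, O9-C7 breaks, C8-O9 rises to a double bond, C7-C2 rises to a double bond, C5-C8 drops to a single bond and C2-C1 drops to a single bond. The reacting atoms form a ring of six atoms at the saddle point, and its shape is a chair.

What would we say with no computer at hand? The forecaster reasoned that an allyl vinyl ether lacking polar groups would rearrange over a high but accessible barrier. It reasoned that the alkyl group on C5 would stabilise the character developing at that carbon, and that the branched chain would add some dispersion stabilisation in the compact chair. The barrier was therefore expected to lie slightly below that of the unsubstituted parent. For the reaction energy, the forecaster argued that the carbonyl pi bond would be considerably stronger than the alkene pi bond it replaces, so that the step should release energy.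

Now we need a convention: energies are given in electronic energy at ωB97M-V/def2-TZVP//B3LYP-D3(BJ)/def2-SVP in the gas phase, unless something else is named, and a barrier is counted from the reactant at its lowest located minimum. For the chair the calculation gives a 31.6 kcal/mol barrier in electronic energy above the reactant at its lowest located minimum at ωB97M-V/def2-TZVP//B3LYP-D3(BJ)/def2-SVP in the gas phase. The blind forecast of 29.0 kcal/mol for the barrier in electronic energy above the reactant at its lowest located minimum at ωB97M-V/def2-TZVP//B3LYP-D3(BJ)/def2-SVP in the gas phase lies 2.6 kcal/mol under the calculated value. On the energy balance of the two sides, the blind forecast of -18.0 kcal/mol for the reaction energy in electronic energy between the separate, relaxed molecules of the two sides at ωB97M-V/def2-TZVP//B3LYP-D3(BJ)/def2-SVP in the gas phase lies 0.8 kcal/mol under the calculated value and counts as a hit.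

That is one way of quoting this saddle point, and we can walk through the others. Zero-point energy is the vibrational energy that a molecule keeps even in its lowest vibrational state. With that term included, going from electronic energy to electronic energy with zero-point energy at B3LYP-D3(BJ)/def2-SVP in the gas phase lowers the barrier, counted from the reactant at its lowest located minimum, by 1.1 kcal/mol. One step on, going from electronic energy to enthalpy at B3LYP-D3(BJ)/def2-SVP in the gas phase lowers the barrier, counted from the reactant at its lowest located minimum, by 1.7 kcal/mol. With the harmonic treatment of all modes, going from electronic energy to free energy (harmonic, 1 atm) at B3LYP-D3(BJ)/def2-SVP in the gas phase raises the barrier, counted from the reactant at its lowest located minimum, by 1.2 kcal/mol. Treating the low modes differently and changing the standard state, we arrive at a 31.7 kcal/mol barrier in free energy (low modes after Grimme, 1 M) above the reactant at its lowest located minimum at ωB97M-V/def2-TZVP//B3LYP-D3(BJ)/def2-SVP in the gas phase.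

There remains the question of where we count from. Starting at the other available zero, we find a 31.6 kcal/mol barrier in electronic energy above the minimum at the reactant end of the path at ωB97M-V/def2-TZVP//B3LYP-D3(BJ)/def2-SVP in the gas phase.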